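Notes to self on one step: `FC(F)(F)c1ccc([C:10]([CH:8]=[C:4]=[O:5])=[O:9])cc1.C[C:3]#[CH:1]>>C[c:3]1[o:9][c:10](-c2ccc(C(F)(F)F)cc2)[cH:8][c:4](=[O:5])[cH:1]1`.

First thought on seeing the structures: the forecaster pictured a four-atom unit running from O9 through C10 and C8 to the ketene carbon C4, with the alkyne carbons C1 and C3 as the two-atom partner. The step drawn here, read from left to right, is a [4+2] cycloaddition of an alpha-oxoketene with an alkyne to a 4H-pyran-4-one. Partner A is `[O:5]=[C:4]=[CH:8][C:10](=[O:9])c1ccc(C(F)(F)F)cc1`, which bears C4, O5, C8, O9 and C10, and partner B is `[CH:1]#[C:3]C`, which bears C1 and C3.

Reading the drawing, C4 carries O5 and is joined to C8, and C8 is joined to C10, the carbonyl carbon that bears O9 and the aryl ring with its trifluoromethyl group. On the other side, C1 is the terminal alkyne carbon with its hydrogen, and C3 is the internal one with the methyl group. The bonds that form are O9-C3 and C4-C1. In the product O5 stays on C4 as the ring carbonyl, the methyl group stays on C3 and the aryl ring stays on C10. The product is a six-membered ring.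

The forecaster reasoned that C4 would be strongly electrophilic, because it would sit between a carbonyl oxygen and a carbon bearing an acyl group. The acyl group was expected to be pulled on further by the trifluoromethylphenyl ring. It argued that the methyl group on C3 would push density toward the terminal carbon C1. The forecaster inferred that C1 should attack C4 as a nucleophile. The forecaster judged that O9 would be a weak nucleophile and that C3 would be the better site for positive character. It expected O9-C3 to be clearly longer than C4-C1 at the transition state. The forecaster reasoned that the aryl group should lower the frontier orbital of the four-atom unit and that the methyl group should raise that of the alkyne. It argued that bending the linear alkyne and the linear ketene would cost energy. It judged that an alkyne would be a stiffer partner than an alkene. The barrier was expected to come from a balance of these influences. The forecaster concluded that the transition state would be central, because the carbon-carbon bond would be partly made and the oxygen-carbon bond would be just starting.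

Start with the geometry of the saddle point. The optimised structure has a C4-C1 distance of 1.97 Å at the transition state. The forecast of 2.10 Å for C4-C1 is 0.13 Å longer than the calculated value and counts as a hit. The oxygen side comes next, with an O9-C3 distance of 2.36 Å. The forecast of 2.40 Å for O9-C3 is 0.04 Å longer than the calculated value and counts as a hit. For scale, the closed ring has a C4-C1 distance of 1.47 Å at the product end of the path and an O9-C3 distance of 1.36 Å.

On to the energies. Barriers are counted from the complex of the two partners; unless something else is named they are given in electronic energy, in the gas phase, at B3LYP-D3(BJ)/def2-SVP. Now the frontier orbitals of the two molecules on their own. Partner B has the HOMO of partner B at -7.3 eV and the LUMO of partner B at 1.3 eV. Partner A has the HOMO of partner A at -7.4 eV and the LUMO of partner A at -2.3 eV. The gap from the HOMO of partner A to the LUMO of partner B, 8.7 eV, is larger than the gap from the HOMO of partner B to the LUMO of partner A, 5.0 eV.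

Then the cost of the step. Getting the partners into shape has its price. Partner A pays an electronic distortion energy of partner A of 19.5 kcal/mol at B3LYP-D3(BJ)/def2-SVP in the gas phase. Partner B pays an electronic distortion energy of partner B of 8.9 kcal/mol at B3LYP-D3(BJ)/def2-SVP in the gas phase. Against those stands an electronic interaction energy of -16.7 kcal/mol between the two distorted partners at the transition state at B3LYP-D3(BJ)/def2-SVP in the gas phase. The whole step comes with a -58.3 kcal/mol reaction energy in electronic energy between the minima at the two ends of the path at B3LYP-D3(BJ)/def2-SVP in the gas phase. The climb comes out as a barrier in electronic energy above the complex of the two partners at B3LYP-D3(BJ)/def2-SVP in the gas phase that comes to 17.2 kcal/mol. The blind forecast of 24.0 kcal/mol for the barrier in electronic energy above the complex of the two partners at B3LYP-D3(BJ)/def2-SVP in the gas phase lies 6.8 kcal/mol over the calculated value.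

Last question: how far have the bonds come? Charges are IAO charges and bond orders are Wiberg bond orders in the IAO basis. Along the path the bonds change in one stage. The two new contacts show C4-C1 with a bond order of 0.40 at the transition state and O9-C3 with a bond order of 0.11. Partner A carries C10-C8 with a bond order of 1.21, O9-C10 with a bond order of 1.60 and C8-C4 with a bond order of 1.42. The ketene end shows O5-C4 with a bond order of 1.90, and partner B shows C3-C1 with a bond order of 2.43. C4-C1 has made 37% of its change in bond order, and O9-C3 has made 10% of its change in bond order. Along the path O9-C3 lags behind C4-C1. On average the two forming bonds stand at 24% of their change in bond order at the transition state. The blind forecast that the transition state would be central does not hold: the saddle point is early.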